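Start with what sits on the reacting atoms in `C1CC1[N+:1](=[CH2:9])[O-:3].O=C/[CH:2]=[CH:4]/C(F)(F)F>>O=C[C@@H:2]1[O:3][N:1](C2CC2)[CH2:9][C@H:4]1C(F)(F)F`: C2 carries a formyl group, C4 carries a trifluoromethyl group, and these two carbons share the double bond. N1 carries a cyclopropyl group and is bonded to O3 and to the methylene end C9. Partner A is `[CH2:9]=[N+:1]([O-:3])C1CC1`, which bears N1, O3 and C9, and partner B is `O=C/[CH:2]=[CH:4]/C(F)(F)F`, which bears C2 and C4. As drawn, from left to right, this step is a 1,3-dipolar cycloaddition of a nitrone to an alkene. What has to happen? Two bonds form, C9-C4 and O3-C2, and the product carries a five-membered ring. C4-C2 drops to a single bond, and C9-N1 drops to a single bond.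

Can the structures alone say which new bond comes first? The forecaster reasoned that the formyl and trifluoromethyl groups would pull density from the alkene. The main interaction should then be the filled pi system of the nitrone donating into the empty pi orbital of the alkene. The forecaster expected that orbital to have its largest lobe on C4. C9 would therefore reach toward C4 first, and O3-C2 would lag and stay the longer of the two forming bonds. The forecaster guessed a distance for each of these bonds. The forecaster argued that bringing two molecules together would carry an entropy cost, and that this cost would shape the free-energy barrier from the separated molecules.

That is reasoning, and it needs testing against numbers. The calculation locates an endo saddle point whose reacting atoms form a ring of five atoms, with the formyl group s-cis to the reacting C4-C2 double bond. How long are the forming bonds there? The optimised structure has C9-C4 at 2.05 Å and O3-C2 at 2.25 Å at the transition state. The forecast of 2.15 Å for C9-C4 turned out 0.10 Å too long, which counts as a hit. For the oxygen end, the forecast of 2.40 Å for O3-C2 turned out 0.15 Å too long, which counts as a hit. For scale, the product has C9-C4 at 1.55 Å at the product end of the path and O3-C2 at 1.43 Å.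

Distances between different pairs of atoms are hard to compare, so a second measure is needed. The bond orders are of Wiberg's kind, in the IAO basis and the charges are IAO charges, at B3LYP-D3(BJ)/def2-SVP. How far has each new bond come on that scale? The calculation finds a C9-C4 bond order of 0.47 at the transition state and an O3-C2 bond order of 0.26. Expressed as progress, C9-C4 stands at 47% of its change in bond order, and O3-C2 stands at 25% of its change in bond order. The blind forecast that C9-C4 would be further along than O3-C2 at the transition state holds: at the transition state, O3-C2 is less advanced than C9-C4. As for the sequence, along the path C9-C4 changes before O3-C2. Is there any intermediate to look for? Along the path the bonds change in one stage. Where between the two ends does the saddle point lie? On average the two forming bonds stand at 36% of their change in bond order at the transition state, and this is an early transition state. Which way has charge moved between the molecules by then? Partner A has given up 0.17 e of charge at the transition state, and partner B has taken up 0.17 e of charge at the transition state.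

How high is the barrier, and how much does its value depend on the method? The setting, unless another is named: free energy (low modes after Grimme, 1 M), ωB97M-V/def2-TZVP//B3LYP-D3(BJ)/def2-SVP, the gas phase, with a barrier measured from the separated molecules. On the geometries optimised at B3LYP-D3(BJ)/def2-SVP, the saddle point's and those of the minima on both sides, the barrier in free energy (low modes after Grimme, 1 M) above the separated molecules in the gas phase comes to 13.1 kcal/mol at B3LYP-D3(BJ)/def2-SVP, 12.9 kcal/mol at B3LYP-D3(BJ)/6-31G(d), 15.2 kcal/mol at M06-2X/6-31G(d), 11.6 kcal/mol at PBE0-D3(BJ)/def2-SVP and 20.0 kcal/mol at ωB97M-V/def2-TZVP. The blind forecast of 20.0 kcal/mol for the barrier in free energy (low modes after Grimme, 1 M) above the separated molecules at ωB97M-V/def2-TZVP//B3LYP-D3(BJ)/def2-SVP in the gas phase turned out exactly right, which counts as a hit. One question remains: where does the step end? The path closes with a reaction energy of -22.2 kcal/mol between the separate, relaxed molecules of the two sides, in free energy (low modes after Grimme, 1 M) at ωB97M-V/def2-TZVP//B3LYP-D3(BJ)/def2-SVP in the gas phase.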